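Bonds to make and break, reading them off `COC[C@H:6](C)[OH:7].CC/[CH:5]=[N:8]/C>>COC[C:6](C)=[O:7].CC[CH2:5][NH:8]C`: H6 moves from carbon to carbon, so H6-C6 breaks and H6-C5 forms; H7 moves from oxygen to nitrogen, so O7-H7 breaks and H7-N8 forms. Two molecules go in, two come out, and both hydrogens end up on the same partner. Over the same change, C6-O7 rises to a double bond and C5-N8 drops to a single bond. Now the partners, as drawn. The one giving up its hydrogens is a secondary alcohol: C6 carries a methyl group, a methoxymethyl group, H6 and the hydroxyl oxygen O7, and it is drawn as a stereocentre. A single methylene separates C6 from the ether oxygen. The one taking the hydrogens is an imine, with C5 as its carbon and N8 as its nitrogen: C5 has an ethyl group and one hydrogen of its own, N8 has a methyl group, and these two groups are drawn trans across the double bond. What comes out is a ketone with its carbonyl at C6 and a secondary amine, in which C5 is a methylene holding the former H6 and N8 holds the former H7.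

We have computed 54 reactions of this reaction's class ourselves and counted them into a card (a summary in numbers, counted over reactions of one class); as drawn, each of them is an uncatalysed transfer of two hydrogens from an alcohol to an imine; these reactions all pair an alkanol, a primary alcohol, or a secondary alcohol with a methyl group on the carbinol carbon, with an imine of formaldehyde, an N-methyl aldimine of another aldehyde or an imine of acetone; each holds 7 to 11 non-hydrogen atoms in all. Measured from the separated molecules, every barrier here is an electronic energy at ωB97M-V/def2-TZVP//B3LYP-D3(BJ)/def2-SVP in the gas phase. The card's barriers: median 29.4 kcal/mol; eight in ten from 28.1 kcal/mol to 31.3 kcal/mol. With each member left out in turn, the median of the others misses its barrier by 1.0 kcal/mol on the mean and comes within two kcal/mol for 85% of them. For this reaction, left out of the count, the card says 29.4 kcal/mol. This reaction's barrier from the calculation itself is 30.6 kcal/mol. Of the card's barriers eight in ten fill a range, and this one lies inside it. At 1.2 kcal/mol too low, the estimate's miss is about as large as the card's mean error of 1.0 kcal/mol. At the saddle point, for H6-C5 the card's middle eight tenths run from 1.51 Å to 1.54 Å, the card's estimate is 1.53 Å, the calculated length 1.52 Å; for H7-N8 the card's middle eight tenths run from 1.10 Å to 1.16 Å, the card's estimate is 1.14 Å, the calculated length 1.15 Å; for H6-C6 the card's middle eight tenths run from 1.26 Å to 1.29 Å, the card's estimate is 1.28 Å, the calculated length 1.27 Å; for O7-H7 the card's middle eight tenths run from 1.32 Å to 1.47 Å, the card's estimate is 1.38 Å, the calculated length 1.36 Å.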